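`FC(F)(F)c1ccc([N:6]=[N+:3]=[N-:8])cc1.CC[C:2]#[C:5]C`

Two bonds have to be made, N6-C2 and N8-C5, in this reaction: `FC(F)(F)c1ccc([N:6]=[N+:3]=[N-:8])cc1.CC[C:2]#[C:5]C>>CC[c:2]1[n:6](-c2ccc(C(F)(F)F)cc2)[n:3][n:8][c:5]1C`. The step drawn here, read from left to right, is a 1,3-dipolar cycloaddition of an azide to an alkyne. No atom leaves, and no connection between atoms is drawn as cut. The azide is `[N-:8]=[N+:3]=[N:6]c1ccc(C(F)(F)F)cc1`, a benzene ring carrying two groups para to each other: a trifluoromethyl group and a chain of three nitrogens. N6 is the chain's nitrogen bonded to the benzene ring. N3 is the middle nitrogen and carries the formal plus charge. N8 is the terminal nitrogen and carries the formal minus charge. As drawn, N6-N3 and N3-N8 are double bonds. The alkyne is `C[C:5]#[C:2]CC`, with C2 and C5 joined by the triple bond. Its two ends differ: C2 carries an ethyl group and C5 carries a methyl group. The drawing pairs N6 with the ethyl-bearing carbon C2, and N8 with the methyl-bearing carbon C5. The product, `CC[c:2]1[c:5](C)[n:8][n:3][n:6]1-c1ccc(C(F)(F)F)cc1`, is a triazole, with a new five-membered ring made of N6, N3, N8, C5 and C2. In that ring, N6 bears the aryl group, C2 the ethyl group and C5 the methyl group, while N3 and N8 carry no substituent and no formal charge. In this class two molecules meet at the saddle point; level, geometries and harmonic frequencies: B3LYP-D3(BJ)/def2-SVP, gas phase; both barriers count from the separated molecules. No vibration is ever at rest; what all of them keep at absolute zero is the zero-point energy, and its change enters the barrier. This step has an electronic barrier of 14.4 kcal/mol; with zero-point energy it stands at 15.2 kcal/mol: a correction of +0.8 kcal/mol. +0.7 kcal/mol is the median correction over 177 of the class's steps, and +0.5 kcal/mol to +0.9 kcal/mol holds four in five of them; the step told here lies inside that range. Adding 0.7 kcal/mol to the electronic barrier of each of these steps gave the one with zero-point energy to within 0.2 kcal/mol in at least four cases in five: the margin to keep. 14.4 kcal/mol plus 0.7 kcal/mol makes 15.1 kcal/mol; computed: 15.2 kcal/mol; the gap, 0.1 kcal/mol, lies inside the margin.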